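On seeing the two structures, the forecaster thought of a cycloaddition that would close the ring through one transition state. Let us put the molecules on the board before we follow that thought: partner A is `CC[C:1]#[N+:7][N-:2]C`, which bears C1, N2 and N7, and partner B is `[CH:6]#[C:4]OC`, which bears C4 and C6. The labelled reaction is `CC[C:1]#[N+:7][N-:2]C.CO[C:4]#[CH:6]>>CC[c:1]1[n:7][n:2](C)[c:4](OC)[cH:6]1`. In partner A the ethyl group sits on C1, the central nitrogen N7 carries the formal positive charge, and N2 carries the formal negative charge and a methyl group. In partner B the methoxy group sits on C4, and C6 carries the hydrogen. Two bonds form, C1-C6 and N2-C4, and the product `CCc1cc(OC)n(C)n1` holds a ring of five atoms.

Now the reasoning. The forecaster argued that the methoxy group would push electron density toward C6, and that C4 would be left as the poorer end of the triple bond. It reasoned that C1 would be the electrophilic end of partner A and that N2 would be the nucleophilic end. The pairing of the ends should then put a donor against an acceptor on both sides, and the forecaster judged that the carbon-carbon contact would be the stronger of the two. From this it expected the carbon-carbon distance at the saddle point to be the shorter one, with the nitrogen-carbon distance expected to be longer. The forecaster assumed that partner A would be a reactive species and that the ring of the product would be very stable. The step should therefore release a great deal of free energy, and the saddle point was expected to come early on the path. For the barrier, the forecaster reasoned that part of the cost of bringing the two molecules together would already be paid in the complex. It thought that the match of the frontier orbitals would keep the climb from the complex from going beyond its estimate.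

We turn to the optimised saddle point, where the reacting atoms make a ring of five atoms. We take the carbon-carbon contact as our starting point, and the geometry has C1-C6 at 2.37 Å at the transition state. On that distance, the forecast of 2.20 Å for C1-C6 is 0.17 Å shorter than the calculated value. Across the ring we find N2-C4 at 2.48 Å. The forecast of 2.50 Å for N2-C4 is 0.02 Å longer than the calculated value and counts as a hit.

How far have the two contacts come as bonds? A word on definitions for the board: the bond orders are of Wiberg's kind, in the IAO basis and the charges are IAO charges, at B3LYP-D3(BJ)/def2-SVP. By that measure, the bond order of C1-C6 at the transition state, 0.21, and that of N2-C4, 0.16, are about the same. Counted as progress, the two forming bonds have made 14% of their change in bond order on average at the transition state. That brings us to where the saddle point lies on the path, and here the blind forecast that the transition state would be early holds: the saddle point is early.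

What remains is the height of the climb. Let us fix the convention for it: what follows is free energy (low modes after Grimme, 1 M) at PBE0-D3(BJ)/def2-TZVP on geometries from B3LYP-D3(BJ)/def2-SVP in the gas phase wherever nothing else is named, with each barrier counted from the complex of the two partners. We can look at what the climb costs each molecule, and the 9.9 kcal/mol of electronic energy to distort partner A, the 6.2 kcal/mol of electronic energy to distort partner B and the electronic interaction energy of -12.5 kcal/mol between them add up to the barrier of 3.6 kcal/mol in electronic energy above the separated molecules at B3LYP-D3(BJ)/def2-SVP in the gas phase. Then comes the quantity that was asked for, and the calculation arrives at a barrier of 11.3 kcal/mol in free energy (low modes after Grimme, 1 M) above the complex of the two partners at PBE0-D3(BJ)/def2-TZVP//B3LYP-D3(BJ)/def2-SVP in the gas phase. Against this number, the blind forecast of 22.0 kcal/mol for the barrier in free energy (low modes after Grimme, 1 M) above the complex of the two partners at PBE0-D3(BJ)/def2-TZVP//B3LYP-D3(BJ)/def2-SVP in the gas phase lies 10.7 kcal/mol over the calculated value.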